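`c1ccc([C:5]#[N+:2][CH2-:1])cc1.CS[C:7]#[CH:6]>>CS[C:7]1=[CH:6][C:5](c2ccccc2)=[N:2][CH2:1]1`

`c1ccc([C:5]#[N+:2][CH2-:1])cc1.CC[C:7]#[CH:6]>>CC[C:7]1=[CH:6][C:5](c2ccccc2)=[N:2][CH2:1]1`

Read from left to right, both reactions drawn here are of one class: each is a 1,3-dipolar cycloaddition of a nitrile ylide to an alkyne.

The single change between the two reactions is the group on C7: a methylthio group, bound through its sulfur, in the methylthio member, and an ethyl group in the ethyl member. The rest of the two drawings is identical. The reactant common to both is the nitrile ylide, a chain of C1, N2 and C5. C1 is a methylene end with a formal negative charge, N2 carries a formal positive charge and a triple bond to C5, and C5 bears a phenyl ring. The partner is a terminal alkyne, in which C6 carries a hydrogen and C7 the varied group. In both members two bonds form, C5-C6 and C1-C7, and no bond breaks as drawn. The varied group therefore sits directly on a reacting atom, C7, which gains a bond to C1. C6-C7, a triple bond in the alkyne, is a double bond in the product. Each product is a five-membered ring holding one nitrogen. In it, N2 is doubly bonded to C5, which keeps the phenyl ring, and C1 is a methylene carbon between N2 and C7.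

Each structure is optimised at B3LYP-D3(BJ)/def2-SVP, and the harmonic frequencies are computed on it at the same level; the barriers are told at B3LYP-D3(BJ)/def2-SVP, in the gas phase, all of them; both members' barriers are counted from the separated molecules; at 1.0 kcal/mol or less a gap counts as too close to call; to get the zero-point-corrected energy, the harmonic vibrations' zero-point energy is added to the electronic energy.

For the methylthio member the barrier in electronic energy is 2.0 kcal/mol, for the ethyl member it is 7.0 kcal/mol, a gap of 5.0 kcal/mol with the methylthio member as the lower.

The barriers in the zero-point-corrected energy are 2.5 kcal/mol for the methylthio member and 7.6 kcal/mol for the ethyl member; the methylthio member's is the lower by 5.1 kcal/mol.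

The methylthio member's barrier moves by +0.5 kcal/mol from electronic energy to the zero-point-corrected energy, the ethyl member's by +0.6 kcal/mol; taken as the ethyl member's barrier less the methylthio member's, the gap is +5.0 kcal/mol in electronic energy and +5.1 kcal/mol in the zero-point-corrected energy, a move of 0.1 kcal/mol.

Across 136 counted pairs of 153 reactions in this class, by size, the median move is 0.9 kcal/mol for a barrier and 0.2 kcal/mol for a gap, and eight gaps of ten move by 0.4 kcal/mol or less; where the gap is called in electronic energy, in 99 pairs, the order holds in the zero-point-corrected energy in 94, turns in none and is too close to call in 5; the count holds this pair too.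

Turning to a further pair of the class, what the gap is in electronic energy serves as the estimate in the zero-point-corrected energy, and 0.4 kcal/mol is what eight of ten keep within; a barrier by itself moves by 0.9 kcal/mol in the median, at least twice as far as a gap (0.2 kcal/mol); the 0.4 kcal/mol comes from the spread of the gaps' moves and holds nothing of the error of the harmonic treatment.

This pair's gap moves by 0.1 kcal/mol, within the 0.4 kcal/mol that eight of ten keep; the order of the two holds, with the methylthio member the lower in electronic energy as in the zero-point-corrected energy.

How often such an estimate holds was counted on some computed cases of the class; for further cases it may hold less often.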